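`C[C:5](C)=[C:2]=O.Fc1cc(F)cc([CH:7]=[O:4])c1>>C[C:5]1(C)[C:2](=O)[O:4][C@H:7]1c1cc(F)cc(F)c1`

`C[C:5](C)=[C:2]=O.CCC[CH:7]=[O:4]>>CCC[C@@H:7]1[C:5](C)(C)[C:2](=O)[O:4]1`

The two reactions drawn here belong to one class: read from left to right, each is a [2+2] cycloaddition of a ketene with a carbonyl compound to a beta-lactone.

One group separates the two structures: the substituent on C7, a 3,5-difluorophenyl ring in the 3,5-difluorophenyl member and a propyl chain in the propyl member. The ketene partner is the same molecule in both members. Its central carbon, C2, is double-bonded to an oxygen atom and to C5, and C5 carries two methyl groups. The carbonyl partner is an aldehyde in both members: C7 bears one hydrogen and is double-bonded to O4. In the 3,5-difluorophenyl member, C7 is attached to a benzene ring with a fluorine atom at each of the two positions meta to C7. In the propyl member, C7 is attached to the end carbon of a chain of three carbons, which makes this aldehyde butanal. In both reactions, two bonds form: C5-C7 and C2-O4. The C5-C2 double bond drops to a single bond, and the C7-O4 double bond drops to a single bond. C7 is thus an atom that forms a new bond, and the changed group stands directly on it. Each product is a beta-lactone, with a four-membered ring. Around that ring run C5, C2, O4 and C7 in turn. C2 is the carbonyl carbon of the lactone, C5 keeps both methyl groups, and C7 keeps its hydrogen and the changed group.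

Both members' barriers are counted from the separated molecules; gaps of 1.0 kcal/mol or less are left uncalled; no structure is optimised anew in the solvent model: the geometries are the gas-phase ones; the kind of energy and the level stay the same throughout: electronic energy, at B3LYP-D3(BJ)/def2-SVP.

The barriers in the gas phase are 20.3 kcal/mol for the 3,5-difluorophenyl member and 22.0 kcal/mol for the propyl member: the 3,5-difluorophenyl member has the lower barrier, by 1.7 kcal/mol.

In a conductor-like polarizable continuum model of toluene, the 3,5-difluorophenyl member has a barrier of 20.6 kcal/mol and the propyl member one of 21.7 kcal/mol, a gap of 1.1 kcal/mol with the 3,5-difluorophenyl member as the lower.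

From the gas phase to the conductor-like model of toluene the 3,5-difluorophenyl member's barrier moves by +0.3 kcal/mol and the propyl member's by -0.3 kcal/mol; taken as the propyl member's barrier less the 3,5-difluorophenyl member's, the gap is +1.7 kcal/mol in the gas phase and +1.1 kcal/mol in the conductor-like model of toluene, a move of 0.6 kcal/mol.

Over 458 counted pairs, made of 356 reactions of this class, by size, the median move is 0.5 kcal/mol for a barrier and 0.3 kcal/mol for a gap, and eight gaps of ten move by 0.7 kcal/mol or less; of the 335 pairs whose gap is called in the gas phase, the order in the conductor-like model of toluene is the same in 318, the reverse in none and too close to call in 17; this pair is among those counted.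

As for a further pair of this class, take the gap in the gas phase as the estimate of the gap in the conductor-like model of toluene, usually to within 0.7 kcal/mol; a barrier by itself moves by 0.5 kcal/mol in the median, more than a gap (0.3 kcal/mol) but less than twice as far; none of these numbers says how accurate the continuum model is.

This pair's gap moves by 0.6 kcal/mol, within the allowance of 0.7 kcal/mol; the order of the two holds, with the 3,5-difluorophenyl member the lower in the gas phase as in the conductor-like model of toluene.

How often such an estimate holds was counted on some computed cases of the class; for further cases it may hold less often.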